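Picture someone who sees only the two drawn molecules and has to say what will happen. The forecaster thought at once of a ring closure in a single step between a three-atom unit and a triple bond. Here is the reaction as drawn: `N#Cc1cccc([C:6]#[N+:7][O-:5])c1.COC(=O)[C:4]#[C:8]C(F)(F)F>>COC(=O)[c:4]1[c:6](-c2cccc(C#N)c2)[n:7][o:5][c:8]1C(F)(F)F`. To fix the names, partner A is `N#Cc1cccc([C:6]#[N+:7][O-:5])c1`, which bears O5, C6 and N7, and partner B is `COC(=O)[C:4]#[C:8]C(F)(F)F`, which bears C4 and C8. Read the drawing with me. C6 bears the aryl ring with its cyano group. C4 bears the ester group. C8 bears the trifluoromethyl group. C6-C4 forms and O5-C8 forms, so a five-membered ring with one nitrogen and one oxygen closes.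

How did the reasoning go on from there? The forecaster reasoned that the ester group and the trifluoromethyl group would leave the triple bond with a low empty orbital. It thought that the filled orbital of the three-atom unit would therefore do the donating. The forecaster mistook C6 for the nucleophilic end, which in a nitrile oxide is the oxygen, and it expected the carbon-carbon bond to run ahead of the carbon-oxygen bond. The gap between C6 and C4 should then be the shorter of the two at the saddle point, while the gap between O5 and C8 should still be long. On the height of the barrier, the forecaster argued that the electronic part would be low because the two molecules were thought to suit each other in polarity. It expected the cost of bringing two free molecules into one to add a penalty on top. On position, the forecaster reasoned that a strongly exergonic ring closure should have its saddle point close to the starting side, with both new bonds expected to be long.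

Now to the optimised structure, and you can take the items one at a time. The reacting atoms form a ring of five atoms at the saddle point. Where does the carbon-carbon contact stand? The geometry shows C6-C4 at 2.27 Å at the transition state, against C6-C4 at 1.44 Å at the product end of the path. The blind forecast of 2.25 Å for C6-C4 at the transition state came out 0.02 Å too short, which counts as a hit. And the oxygen end? There the same structure has O5-C8 at 2.14 Å, and the path ends with O5-C8 at 1.33 Å at the product end of the path. On that distance, the blind forecast of 2.55 Å for O5-C8 at the transition state came out 0.41 Å too long.

Lengths are one way to look at a bond, and bond orders are another. A word on terms: by bond order is meant the Wiberg bond order in the IAO basis, by charge the IAO charge, at B3LYP-D3(BJ)/def2-SVP. In these terms, the bond order of C6-C4 at the transition state, 0.23, and that of O5-C8, 0.26, are about the same. How far have the two bonds come? C6-C4 stands at 19% of its change in bond order at the transition state, and O5-C8 stands at 21% of its change in bond order. The triple bond of partner B keeps a bond order of 2.47 for C4-C8. As for the position of the saddle point, the blind forecast that the transition state would be early holds: this is an early transition state.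

You may also ask which way the electrons go. For the orbitals, the gap from the HOMO of partner A to the LUMO of partner B at B3LYP-D3(BJ)/def2-SVP, 4.9 eV, is smaller than the gap from the HOMO of partner B to the LUMO of partner A at B3LYP-D3(BJ)/def2-SVP, 6.1 eV. At the saddle point, partner A has given up 0.10 e of charge at the transition state.

What remains is the height of the climb. Before any energy, the convention: energies are given in free energy (low modes after Grimme, 1 atm) at ωB97M-V/def2-TZVP//B3LYP-D3(BJ)/def2-SVP in the gas phase, unless something else is named, and a barrier is counted from the separated molecules. The electronic part can be split into what each molecule pays and what the pair gets back: the 17.4 kcal/mol of electronic energy to distort partner A, the 6.9 kcal/mol of electronic energy to distort partner B and the electronic interaction energy of -20.0 kcal/mol between them add up to the barrier of 4.3 kcal/mol in electronic energy above the separated molecules at B3LYP-D3(BJ)/def2-SVP in the gas phase. The product side lies at a reaction energy in free energy (low modes after Grimme, 1 atm) between the separate, relaxed molecules of the two sides at ωB97M-V/def2-TZVP//B3LYP-D3(BJ)/def2-SVP in the gas phase that comes to -68.5 kcal/mol. For the step itself the calculation finds a barrier of 22.9 kcal/mol in free energy (low modes after Grimme, 1 atm) above the separated molecules at ωB97M-V/def2-TZVP//B3LYP-D3(BJ)/def2-SVP in the gas phase. The blind forecast of 22.0 kcal/mol for the barrier in free energy (low modes after Grimme, 1 atm) above the separated molecules at ωB97M-V/def2-TZVP//B3LYP-D3(BJ)/def2-SVP in the gas phase came out 0.9 kcal/mol too low, which counts as a hit.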